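Take the bonds that have to be made, and read them off the drawing on the board: `FC(F)(F)/[CH:5]=[CH:2]/[CH:4]=[CH2:6].C[C:8](C=O)=[CH2:7]>>C[C@:8]1(C=O)[CH2:6][CH:4]=[CH:2][C@H:5](C(F)(F)F)[CH2:7]1`. Two bonds form, C6-C8 and C5-C7. What happens to the rest? C8-C7 drops to a single bond, C6-C4 and C2-C5 each drop to a single bond, and C4-C2 rises to a double bond. You can trace the ring of the product yourself: C8, C6, C4, C2, C5, C7, six atoms, with the trifluoromethyl group on C5 and the formyl and methyl groups on C8. As drawn, from left to right, this step is a Diels-Alder reaction. The saddle point we take here is exo, with the formyl group s-cis to the reacting C8-C7 double bond. How high is the barrier, and what exactly do you mean when you quote one number for it?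

Start from one convention. Energies are given in electronic energy at ωB97M-V/def2-TZVP//B3LYP-D3(BJ)/def2-SVP in the gas phase and a barrier is counted from the separated molecules, unless something else is named. On that footing, the calculation gives a barrier of 20.3 kcal/mol at ωB97M-V/def2-TZVP//B3LYP-D3(BJ)/def2-SVP in the gas phase, in electronic energy, above the separated molecules.

Now hold the saddle point and change only the kind of energy, one stop at a time. First you read a barrier of 22.0 kcal/mol at ωB97M-V/def2-TZVP//B3LYP-D3(BJ)/def2-SVP in the gas phase, in electronic energy with zero-point energy, above the separated molecules. Turn to enthalpy and you find a barrier of 21.1 kcal/mol at ωB97M-V/def2-TZVP//B3LYP-D3(BJ)/def2-SVP in the gas phase, in enthalpy, above the separated molecules. Turn to free energy and the step stands at a barrier of 35.5 kcal/mol at ωB97M-V/def2-TZVP//B3LYP-D3(BJ)/def2-SVP in the gas phase, in free energy (harmonic, 1 atm), above the separated molecules. Treat the low modes after Grimme and you get a barrier of 36.1 kcal/mol at ωB97M-V/def2-TZVP//B3LYP-D3(BJ)/def2-SVP in the gas phase, in free energy (low modes after Grimme, 1 atm), above the separated molecules. For dissolved molecules, the standard state is the agreed concentration of each species at which the free energy is counted. What does that choice do here? With the harmonic treatment you have a barrier of 33.6 kcal/mol at ωB97M-V/def2-TZVP//B3LYP-D3(BJ)/def2-SVP in the gas phase, in free energy (harmonic, 1 M), above the separated molecules. With the low-mode treatment you have a barrier of 34.3 kcal/mol at ωB97M-V/def2-TZVP//B3LYP-D3(BJ)/def2-SVP in the gas phase, in free energy (low modes after Grimme, 1 M), above the separated molecules.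

Now keep the same geometries and change the level of theory. The barrier in electronic energy above the separated molecules in the gas phase, always with the saddle point and the minima on both sides as optimised at B3LYP-D3(BJ)/def2-SVP, comes to 12.8 kcal/mol at B3LYP-D3(BJ)/def2-SVP, 12.3 kcal/mol at B3LYP-D3(BJ)/6-31G(d), 19.3 kcal/mol at ωB97X-D/6-311+G(d,p), 16.6 kcal/mol at ωB97X-D/def2-SVP and 20.3 kcal/mol at ωB97M-V/def2-TZVP. Measure each against the level that made the geometry. In electronic energy in the gas phase, the change from B3LYP-D3(BJ)/def2-SVP to B3LYP-D3(BJ)/6-31G(d)//B3LYP-D3(BJ)/def2-SVP moves the barrier, counted from the separated molecules, by 0.5 kcal/mol: the two values count as about the same. Next, in electronic energy in the gas phase, the change from B3LYP-D3(BJ)/def2-SVP to ωB97X-D/def2-SVP//B3LYP-D3(BJ)/def2-SVP raises the barrier, counted from the separated molecules, by 3.8 kcal/mol. And for the final comparison, in electronic energy in the gas phase, the change from B3LYP-D3(BJ)/def2-SVP to ωB97X-D/6-311+G(d,p)//B3LYP-D3(BJ)/def2-SVP raises the barrier, counted from the separated molecules, by 6.5 kcal/mol.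

And the surroundings, how far do they move the barrier? Going from the gas phase to a conductor-like polarizable continuum model of toluene at B3LYP-D3(BJ)/def2-SVP, in electronic energy, moves the barrier, counted from the separated molecules, by 0.2 kcal/mol: the two values count as about the same. Then, going from the gas phase to the SMD (solvation model based on density) continuum model of toluene at B3LYP-D3(BJ)/def2-SVP, in electronic energy, moves the barrier, counted from the separated molecules, by 0.4 kcal/mol: the two values count as about the same. Now a second solvent. Going from the gas phase to a conductor-like polarizable continuum model of acetonitrile at B3LYP-D3(BJ)/def2-SVP, in electronic energy, moves the barrier, counted from the separated molecules, by 0.4 kcal/mol: the two values count as about the same. Once more, going from the gas phase to the SMD (solvation model based on density) continuum model of acetonitrile at B3LYP-D3(BJ)/def2-SVP, in electronic energy, moves the barrier, counted from the separated molecules, by 0.0 kcal/mol: the two values count as about the same.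

Where does the step lead? The calculation finds a -35.9 kcal/mol reaction energy at B3LYP-D3(BJ)/def2-SVP in the gas phase, in electronic energy, between the minima at the two ends of the path. The step shows a -40.4 kcal/mol reaction energy at ωB97M-V/def2-TZVP//B3LYP-D3(BJ)/def2-SVP in the gas phase, in electronic energy, between the minima at the two ends of the path.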